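`CC[n:7]1[n:5][n:2][c:6](C)[n:1]1`

One thing changes: the group on N7. In `CC[n:7]1[n:5][n:2][c:6](C)[n:1]1` N7 carries an ethyl group, and in `C[c:6]1[n:2][n:5][n:7](-c2ccccc2Cl)[n:1]1` it carries a 2-chlorophenyl group. Nothing else differs. Each molecule has a ring of five atoms, four nitrogens and one carbon, with a methyl group on C6.

Now the step itself, for the ethyl member: `CC[n:7]1[n:5][n:2][c:6](C)[n:1]1>>CC[N-:7][N+:1]#[C:6]C.[N:5]#[N:2]`. I read it off the drawing. Two ring bonds break, C6-N2 and N7-N5. N5 and N2 leave as dinitrogen. N7, N1 and C6 stay behind as an open chain, with N7 bound to N1 and N1 bound to C6. The 2-chlorophenyl member does the same thing with the same labels.

Where does the change sit? N7 loses a bond, and N7-N5 is one of the two that break. The group therefore stands directly on a reacting atom. Neither C6 nor N2 is bonded to N7.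

That gives me my questions. How high is the barrier with each group? What does the transition state look like at N7-N5, the bond on the changed atom? What does it look like at C6-N2, across the ring? How evenly do the two go? Where does the step end? I take them in that order.

The barrier comes first, and I fix the convention: what follows is electronic energy at ωB97M-V/def2-TZVP on geometries from B3LYP-D3(BJ)/def2-SVP in the gas phase wherever nothing else is named, with each barrier counted from the minimum at the reactant end of the path. In the calculation, going from the 2-chlorophenyl member to the ethyl member raises the barrier in electronic energy above the minimum at the reactant end of the path at ωB97M-V/def2-TZVP//B3LYP-D3(BJ)/def2-SVP in the gas phase by 7.0 kcal/mol, from 44.7 kcal/mol to 51.7 kcal/mol.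

Next, the transition states. I start at N7-N5, then go on to C6-N2, and I count progress by bond order: by bond order is meant the Wiberg bond order in the IAO basis, at B3LYP-D3(BJ)/def2-SVP. For these two bonds, the two members are about the same in the mean share of their change in bond order that the two breaking bonds have made, the share of its change in bond order that C6-N2 has made and the share of its change in bond order that N7-N5 has made, all at the transition state.

Where does each saddle point lie along the path? The transition state is late in both members.

How evenly do the two bonds change? The 2-chlorophenyl member shows a synchronicity of 0.87 at the transition state of the 2-chlorophenyl member. The ethyl member shows a synchronicity of 0.92 at the transition state of the ethyl member.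

Now the end of the step. Each member finishes as dinitrogen plus its open chain. By the calculation, the reaction energy in electronic energy between the minima at the two ends of the path at ωB97M-V/def2-TZVP//B3LYP-D3(BJ)/def2-SVP in the gas phase for the 2-chlorophenyl member, 18.1 kcal/mol, is lower than that for the ethyl member, 27.4 kcal/mol.

One question remains: how far does the effect on the barrier hang on the method? The 2-chlorophenyl member has a barrier of 35.5 kcal/mol in electronic energy above the minimum at the reactant end of the path at B3LYP-D3(BJ)/def2-SVP in the gas phase for the 2-chlorophenyl member. The ethyl member has a barrier of 44.7 kcal/mol in electronic energy above the minimum at the reactant end of the path at B3LYP-D3(BJ)/def2-SVP in the gas phase for the ethyl member.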